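`FC(F)[C:9]#[N+:6][S-:1].C[C:5](C)=[CH:4]OC(F)(F)F`

A difluoromethyl group sits on C9 of `FC(F)[C:9]#[N+:6][S-:1]`. C9 is drawn with a triple bond to N6, N6 bears a formal positive charge, and S1, bonded to N6, bears a formal negative charge. The three atoms S1, N6 and C9 form an unbranched chain with sulfur at one end and carbon at the other. In `C[C:5](C)=[CH:4]OC(F)(F)F` the double bond joins C4 and C5. C5 carries two methyl groups; C4 carries one hydrogen and a trifluoromethoxy group, attached through its oxygen. The two ends of this double bond therefore differ: one has two carbon substituents, the other a hydrogen and an oxygen.

The reaction as drawn is `FC(F)[C:9]#[N+:6][S-:1].C[C:5](C)=[CH:4]OC(F)(F)F>>C[C:5]1(C)[S:1][N:6]=[C:9](C(F)F)[C@H:4]1OC(F)(F)F`. Read from the labels, the sulfur end of the chain, S1, meets C5, the carbon with the two methyl groups, and the carbon end, C9, meets C4, the carbon with the trifluoromethoxy group. C9-C4 forms and S1-C5 forms in the same step, so the two molecules close into a ring of five atoms: C5, S1, N6, C9 and C4. C4-C5 drops to a single bond. C9-N6 drops to a double bond. The sulfur-nitrogen bond of the chain stays and becomes part of the ring. The product, `C[C:5]1(C)[S:1][N:6]=[C:9](C(F)F)[C@H:4]1OC(F)(F)F`, is drawn with formal charges on none of its atoms. C5 now stands next to S1 and bears its two methyl groups. C4 bears its hydrogen and its trifluoromethoxy group and is drawn with a defined configuration, and C9 bears the difluoromethyl group, so the two fluorinated groups stand on neighbouring ring atoms.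

Each number in a solvent rests on single points at the gas-phase geometries, in electronic energy at B3LYP-D3(BJ)/def2-SVP, and is set against the gas phase; the barrier is counted from the complex of the two partners; up to 0.5 kcal/mol counts as about the same. For the joining of C9 to C4 and of S1 to C5, the calculation finds a barrier of 14.4 kcal/mol in the gas phase. The difluoromethyl group on C9 and the trifluoromethoxy group on C4 stay as drawn on both sides of the arrow. For acetonitrile, the conductor-like model lowers the barrier by 0.4 kcal/mol; SMD lowers it by 0.4 kcal/mol: both count as about the same as in the gas phase. For toluene, the conductor-like model lowers the barrier by 0.2 kcal/mol; SMD leaves it unchanged to the tenth of a kcal/mol: both count as about the same as in the gas phase. Between the two solvents in the conductor-like model the barrier differs by 0.2 kcal/mol, which counts as about the same. The charges are IAO charges. The labelled atoms as drawn are the sulfur S1, the nitrogen N6, the carbon C9 of the triple bond and the two doubly bonded carbons C4 and C5; at them C9-C4 and S1-C5 form, C4-C5 drops to a single bond and C9-N6 drops to a double bond. The labelled atoms bear about as much charge, whatever its sign, at the transition state as at the reactant end of the path. Take 100 steps computed alike whose labelled atoms bear about as much charge, signs aside, at the transition state: acetonitrile in the conductor-like model lowers the barrier in 47 of them, leaves it about the same in 35 and raises it in 18; this step is among the 35 with about the same barrier; in SMD acetonitrile leaves this step's barrier about the same.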